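Read the reaction as a bench chemist reads a drawing: `CO[B:3](OC)[CH2:5]/[CH:9]=[CH:7]/Cl.FC(F)C[CH:6]=[O:2]>>CO[B:3](OC)[O:2][C@@H:6](CC(F)F)[C@H:7](Cl)[CH:9]=[CH2:5]`. On the boron side, B3 of the dimethyl allylic boronate carries two methoxy groups and the methylene carbon C5. C5 is joined to C9, and C9 is doubly bonded to C7, which bears a chlorine atom and one hydrogen. Across that double bond, the chlorine and C5 are drawn trans. The other molecule is an aliphatic aldehyde. Its carbonyl carbon C6, doubly bonded to O2, bears one hydrogen and a methylene group, and the next carbon along that chain bears two fluorine atoms and a hydrogen. The chlorine stands directly on a carbon that has to make a new bond, while the carbon bearing the fluorines stands two bonds away from its partner C6.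

The two molecules meet through a ring of six atoms, B3, O2, C6, C7, C9 and C5, which is a boat at the transition state. In this one step, O2 binds boron as B3-O2 forms, C7 binds the carbonyl carbon as C7-C6 forms, and C5-B3 breaks. O2-C6 drops to a single bond, C7-C9 drops to a single bond, and C9-C5 rises to a double bond. B3 now bears three oxygen atoms and no carbon, and C6 and C7 are neighbouring stereocentres.

The numbers of 37 reactions of our own computing, each, as drawn, an allylboration of an aldehyde, stand together on a card (a summary in numbers, counted over reactions of one class) of this reaction's class; without exception they pair 2-allyl-1,3,2-dioxaborolane with an aliphatic aldehyde, or a dimethyl allylic boronate with an aliphatic aldehyde or oxazole-2-carbaldehyde; where a reaction has more than one path, the card counts the one that passes through a boat-shaped saddle point. The setting: electronic energy, ωB97M-V/def2-TZVP//B3LYP-D3(BJ)/def2-SVP, the gas phase; a barrier is measured from the separated molecules. The card's median barrier is 11.7 kcal/mol, and eight of ten of its barriers lie between 9.1 kcal/mol and 14.3 kcal/mol. Tried on its own members, each left out in turn, the median of the others misses the calculated barrier by 1.8 kcal/mol on the mean; 62% of these estimates lie within two kcal/mol. Made without this reaction, the estimate is 11.7 kcal/mol. Computed for this reaction itself, the barrier is 13.6 kcal/mol. The range of eight in ten of the card's barriers has this one inside it. The estimate stands 1.9 kcal/mol too low, which is about as large as the 1.8 kcal/mol that the card errs by on the mean. At the saddle point, in eight of ten of the card's reactions C7-C6 measures between 2.22 Å and 2.38 Å; the card's estimate is 2.27 Å, the calculated length 2.28 Å; in eight of ten of the card's reactions B3-O2 measures between 1.52 Å and 1.62 Å; the card's estimate is 1.57 Å, the calculated length 1.57 Å; in eight of ten of the card's reactions C5-B3 measures between 1.72 Å and 1.81 Å; the card's estimate is 1.77 Å, the calculated length 1.80 Å.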